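`N[c:9]1o[cH:1][cH:5][cH:6]1`

Student: If I swap the amino group on the furan for a hydroxy group, what happens to the ring closure between C9 and C1?

Tutor: Begin with the bonds. C9-C1 forms, across the ring oxygen that already joins these two carbons, and they make a ring of three atoms with that oxygen at the saddle point, while the reacting atoms C9, C6, C5 and C1 make a ring of four. C9-C6 drops to a single bond. C6-C5 rises to a double bond. C1-C5 drops to a single bond. Written out for the amino member, the step is `N[c:9]1o[cH:1][cH:5][cH:6]1>>N[C@@:9]12O[C@@H:1]1[CH:5]=[CH:6]2`, and for the hydroxy member it is `O[c:9]1o[cH:1][cH:5][cH:6]1>>O[C:9]12O[CH:1]1[CH:5]=[CH:6]2`.

Now the one change. The starting materials are `N[c:9]1[cH:6][cH:5][cH:1]o1` and `O[c:9]1[cH:6][cH:5][cH:1]o1`. The varied group sits directly on C9, an atom that takes on a new bond in this step. Everything else in the two molecules is alike as drawn. That leaves several questions. How high is each barrier? How long is the new bond at each saddle point, and how far has it come? Where does each step end?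

A word on conventions before any energy: unless something else is named, an energy here is an electronic energy at ωB97M-V/def2-TZVP on geometries from B3LYP-D3(BJ)/def2-SVP in the gas phase, and a barrier is counted from the minimum at the reactant end of the path. In the computed energies, going from the amino member to the hydroxy member raises the barrier in electronic energy above the minimum at the reactant end of the path at ωB97M-V/def2-TZVP//B3LYP-D3(BJ)/def2-SVP in the gas phase by 4.2 kcal/mol, from 88.7 kcal/mol to 92.9 kcal/mol.

Next look at the two transition states. The group stands on C9. The bond to ask about is C9-C1. In the optimised structures, C9-C1 at the transition state of the hydroxy member, 1.88 Å, is longer than that bond at the transition state of the amino member, 1.82 Å.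

How far has that bond come in each case? For this you need to know that by bond order is meant the Wiberg bond order in the IAO basis, at B3LYP-D3(BJ)/def2-SVP. On that scale, the share of its change in bond order that C9-C1 has made at the transition state of the amino member, 39%, and that at the transition state of the hydroxy member, 40%, are about the same. As for the position along the path, the transition state of the amino member is early, while the transition state of the hydroxy member is central.

Then the end of the step. Both products hold the new three-membered ring fused to a four-membered ring, `N[C@]12C=C[C@H]1O2` and `OC12C=CC1O2`. For the two ends of the path, the reaction energy in electronic energy between the minima at the two ends of the path at ωB97M-V/def2-TZVP//B3LYP-D3(BJ)/def2-SVP in the gas phase for the hydroxy member, 65.1 kcal/mol, is lower than that for the amino member, 66.6 kcal/mol.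

And the C9-C1 distance at the transition state, set beside the barrier?

In this pair the lower barrier in electronic energy above the minimum at the reactant end of the path at ωB97M-V/def2-TZVP//B3LYP-D3(BJ)/def2-SVP in the gas phase goes with the shorter C9-C1 distance at the transition state.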